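The opening thought on seeing `FC(F)[C:9]1=[CH:2][CH2:5]C[CH2:3]1>>FC(F)[C:9]1=[CH:3]C[CH:5]=[CH:2]1.[H][H]` goes to the two hydrogens that leave the ring. As drawn, from left to right, this step is a loss of dihydrogen from a five-membered ring (a 1,4-elimination across the ring). The ring has five members: C9, C2, C5, an unlabelled methylene carbon and C3. C9 carries the difluoromethyl group and is joined by the drawn double bond to C2. C5 bears H5 and stands next to C2, while C3 bears H3 and stands next to C9. Read from left to right, H5-C5 and C3-H3 break, and H5-H3 forms. In the ring, C5-C2 rises to a double bond, C9-C3 rises to a double bond, and C2-C9 drops to a single bond.

The forecaster pictured both hydrogens departing in a single concerted act. It reasoned that H5-C5 and C3-H3 would have to stretch at once, and it judged the gain to be only H5-H3 plus a weak extra conjugation in the ring. The forecaster concluded that the step should be clearly uphill. The forecaster inferred the height of the barrier from that uphill character. It expected a late transition state, shifted toward the product side. At that point H5-C5 and C3-H3 were expected to be well stretched, and H5-H3 was expected to be substantially formed. The forecaster reasoned that the difluoromethyl group would make C3 marginally more willing to lose its hydrogen. C3-H3 should therefore be stretched a little more than H5-C5, though the forecaster expected the two to stay close.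

Turning to energies, what follows is free energy (low modes after Grimme, 1 atm) at ωB97M-V/def2-TZVP on geometries from B3LYP-D3(BJ)/def2-SVP in the gas phase wherever nothing else is named, with each barrier counted from the reactant at its lowest located minimum. Across the whole step the calculation has an 18.2 kcal/mol reaction energy in free energy (low modes after Grimme, 1 atm) between the separate, relaxed molecules of the two sides at ωB97M-V/def2-TZVP//B3LYP-D3(BJ)/def2-SVP in the gas phase. The height of the pass from the reactant comes to a 61.2 kcal/mol barrier in free energy (low modes after Grimme, 1 atm) above the reactant at its lowest located minimum at ωB97M-V/def2-TZVP//B3LYP-D3(BJ)/def2-SVP in the gas phase. The blind forecast of 62.0 kcal/mol for the barrier in free energy (low modes after Grimme, 1 atm) above the reactant at its lowest located minimum at ωB97M-V/def2-TZVP//B3LYP-D3(BJ)/def2-SVP in the gas phase came out 0.8 kcal/mol too high, which counts as a hit. As for the course of the reaction, the path has a single stage.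

Geometry comes next. Of the two breaking bonds, the path opens with an H5-C5 distance of 1.11 Å at the reactant end of the path, and the saddle point shows an H5-C5 distance of 1.59 Å at the transition state. The forecast of 1.52 Å for H5-C5 came out 0.07 Å too short, which counts as a hit. The second breaking bond opens with a C3-H3 distance of 1.10 Å at the reactant end of the path, and the saddle point shows a C3-H3 distance of 1.57 Å at the transition state. The forecast of 1.56 Å for C3-H3 came out 0.01 Å too short, which counts as a hit. Side by side, H5-C5 at the transition state, 1.59 Å, and C3-H3, 1.57 Å, are about the same. Between the two hydrogens the calculation locates an H5-H3 distance of 0.98 Å at the transition state, and the path closes with an H5-H3 distance of 0.76 Å at the product end of the path.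

For how far each bond has moved, the charges are IAO charges and the bond orders are of Wiberg's kind, in the IAO basis, at B3LYP-D3(BJ)/def2-SVP. The saddle point carries a bond order of 0.38 for H5-C5 at the transition state and a bond order of 0.39 for C3-H3. Next to them stands a bond order of 0.50 for H5-H3. The bond order of H5-C5 at the transition state, 0.38, and that of C3-H3, 0.39, are about the same. Inside the ring, the same structure carries a bond order of 1.40 for C5-C2 at the transition state, a bond order of 1.36 for C9-C3 and a bond order of 1.45 for C2-C9.

The charges go atom by atom. The reactant end carries H5 with a charge of 0.13 e at the reactant end of the path and H3 with a charge of 0.13 e. At the saddle point the same hydrogens appear as H5 with a charge of 0.02 e at the transition state and H3 with a charge of 0.02 e. On the ring carbons, the reactant end carries C5 with a charge of -0.24 e at the reactant end of the path and C3 with a charge of -0.25 e. At the saddle point these carbons appear as C5 with a charge of -0.15 e at the transition state and C3 with a charge of -0.15 e.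

What remains is the position of the saddle point along the path. H5-C5 has made 59% of its change in bond order, and C3-H3 has made 58% of its change in bond order. H5-H3 has made 50% of its change in bond order. At the transition state, H5-C5 and C3-H3 are about equally far along, and along the path H5-C5 and C3-H3 change together. The calculation also has a synchronicity of 0.95 at the transition state. On average the three forming and breaking bonds stand at 56% of their change in bond order at the transition state. The blind forecast that the transition state would be late does not hold: this is a central transition state.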